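Student: When someone quotes "the barrier" for this rearrangement, which number do they mean?

Tutor: Start with the structures. In `CO[C:7](=[CH2:1])[O:8][CH2:2]/[CH:4]=[CH:3]/CC#N`, C7 carries a methoxy group and is double-bonded to the methylene C1; O8 links C7 to the methylene C2. On the allyl side, C3 bears a cyanomethyl group. Going to `CO[C:7]([CH2:1][C@H:3](CC#N)[CH:4]=[CH2:2])=[O:8]`, C1-C3 forms and O8-C2 breaks. C7-O8 rises to a double bond and so does C2-C4, while C1-C7 drops to a single bond and C4-C3 drops to a single bond. At the saddle point the reacting atoms form a ring of six atoms, in the boat shape.

The forecaster reasoned that the methoxy group on C7 would assist the new carbon-carbon bond and trim the barrier of the unsubstituted parent. It thought the cyanomethyl group should not add to the climb. The boat arrangement was expected to add back a penalty exceeding what the methoxy group saves. For the reaction energy, the forecaster argued that the new ester carbonyl would outweigh the cost of trading an internal alkene for a terminal one.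

Now a convention is needed: barriers are counted from the reactant at its lowest located minimum; unless something else is named they are given in electronic energy, in the gas phase, at ωB97M-V/def2-TZVP//B3LYP-D3(BJ)/def2-SVP. For the saddle point the calculation gives a 28.6 kcal/mol barrier in electronic energy above the reactant at its lowest located minimum at ωB97M-V/def2-TZVP//B3LYP-D3(BJ)/def2-SVP in the gas phase. On that height: the blind forecast of 31.0 kcal/mol for the barrier in electronic energy above the reactant at its lowest located minimum at ωB97M-V/def2-TZVP//B3LYP-D3(BJ)/def2-SVP in the gas phase lies 2.4 kcal/mol over the calculated value. The two sides are separated by a reaction energy in electronic energy between the separate, relaxed molecules of the two sides at ωB97M-V/def2-TZVP//B3LYP-D3(BJ)/def2-SVP in the gas phase that comes to -36.7 kcal/mol. The blind forecast of -22.0 kcal/mol for the reaction energy in electronic energy between the separate, relaxed molecules of the two sides at ωB97M-V/def2-TZVP//B3LYP-D3(BJ)/def2-SVP in the gas phase lies 14.7 kcal/mol over the calculated value.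

Next, the kind of energy. Including the vibrations at rest leads to a 26.9 kcal/mol barrier in electronic energy with zero-point energy above the reactant at its lowest located minimum at ωB97M-V/def2-TZVP//B3LYP-D3(BJ)/def2-SVP in the gas phase. With thermal terms one has a 26.8 kcal/mol barrier in enthalpy above the reactant at its lowest located minimum at ωB97M-V/def2-TZVP//B3LYP-D3(BJ)/def2-SVP in the gas phase.

The free energy of activation is the free energy of the saddle point counted from that of the reactant, and it is the quantity that enters a rate expression.

Here it is a 27.3 kcal/mol barrier in free energy (harmonic, 1 atm) above the reactant at its lowest located minimum at ωB97M-V/def2-TZVP//B3LYP-D3(BJ)/def2-SVP in the gas phase. Treating the low modes differently and changing the standard state yields a 27.1 kcal/mol barrier in free energy (low modes after Grimme, 1 M) above the reactant at its lowest located minimum at ωB97M-V/def2-TZVP//B3LYP-D3(BJ)/def2-SVP in the gas phase.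

Then the level of theory: on the geometries optimised at B3LYP-D3(BJ)/def2-SVP, the saddle point's and those of the minima on both sides, the barrier in electronic energy above the reactant at its lowest located minimum in the gas phase comes to 23.3 kcal/mol at B3LYP-D3(BJ)/def2-SVP, 21.3 kcal/mol at B3LYP-D3(BJ)/6-31G(d), 29.5 kcal/mol at M06-2X/6-31G(d), 26.6 kcal/mol at PBE0-D3(BJ)/def2-SVP and 28.6 kcal/mol at ωB97M-V/def2-TZVP. Against the geometry's own level, in electronic energy in the gas phase, the change from B3LYP-D3(BJ)/def2-SVP to M06-2X/6-31G(d)//B3LYP-D3(BJ)/def2-SVP raises the barrier, counted from the reactant at its lowest located minimum, by 6.1 kcal/mol. Finally the medium: going from the gas phase to a conductor-like polarizable continuum model of acetonitrile at B3LYP-D3(BJ)/def2-SVP, in electronic energy, lowers the barrier, counted from the reactant at its lowest located minimum, by 1.2 kcal/mol. For the other solvent, going from the gas phase to the SMD (solvation model based on density) continuum model of toluene at B3LYP-D3(BJ)/def2-SVP, in electronic energy, moves the barrier, counted from the reactant at its lowest located minimum, by 0.4 kcal/mol, which counts as about the same.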